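`CO[C:1]#[CH:7].c1ccc2c(c1)O[BH:4]O2`

Note to self: start with what hangs on the reacting atoms. C1 bears a methoxy group through its oxygen, and C7, at the other end of the triple bond, bears one hydrogen. B4 bears H4 and two oxygens, and those oxygens tie it into a ring fused to a benzene ring. The step as drawn: `CO[C:1]#[CH:7].c1ccc2c(c1)O[BH:4]O2>>CO[C:1](=[CH2:7])[B:4]1Oc2ccccc2O1`.

The step drawn here, read from left to right, is a hydroboration of an alkyne by a free monomeric borane, boron and hydrogen adding to one side over four centres. C1-B4 forms, C7-H4 forms and B4-H4 breaks. Boron ends up on the carbon with the methoxy group, and H4 ends up on C7.

The forecaster reasoned that the two ring oxygens would donate into the empty boron orbital and that this would make the reagent sluggish. It expected the methoxy lone pair to push electron density onto C7 and so draw boron toward C7. The forecaster reasoned that the drawn path would run the opposite way, with positive character building at C7 and no oxygen there to stabilise it. The forecaster concluded that this would put the barrier somewhat above the usual value for this reagent. The forecaster pictured one concerted event with no intermediate. It expected the C1-B4 contact to develop first as the pi system donated into boron, and the hydride to pass to C7 as B4-H4 lengthened. The forecaster reasoned that this regiochemistry would remove the early stabilisation of the boron attack and that the transition state would therefore be central.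

Now the path. The level is B3LYP-D3(BJ)/def2-SVP in the gas phase and the energies are given in electronic energy, unless something else is named; a barrier is counted from the complex of the two partners. Bond orders are Wiberg bond orders in the IAO basis and charges are IAO charges.

The atoms to watch are B4, C1, C7 and H4. 26% into the stretch of the path in which the bonds change, the electronic energy at B3LYP-D3(BJ)/def2-SVP in the gas phase stands at 22.1 kcal/mol above the complex of the two partners; C1-B4 is 2.17 Å long (bond order 0.23), C7-H4 is 2.20 Å long (0.01), B4-H4 is 1.21 Å long (0.90).

Where does the transition state lie? The transition state lies at 52% of the stretch of the path in which the bonds change. The blind forecast that the transition state would be central does not hold: judged by how far the bond changes have come at the transition state, 33% on average (under 40% early, over 60% late), the transition state is early; the per cent of the stretch says where it lies on the way, which is another measure.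

In what sequence do C1-B4 and C7-H4 change? The blind forecast that C1-B4 would change before C7-H4 along the path has the numbers leaning in its favour: they put C1-B4 ahead, though not by enough on every measure for a firm call. Next, the three bonds at the saddle. C1-B4 is further along than C7-H4 at the transition state, and at the transition state, B4-H4 is less advanced than C1-B4. As for the shape of the profile, the blind forecast that the path would run in one stage holds: the path has a single stage.

How high is the saddle? The single-point energies give a 33.1 kcal/mol barrier in electronic energy above the complex of the two partners at ωB97M-V/def2-TZVP//B3LYP-D3(BJ)/def2-SVP in the gas phase. On the path itself the climb comes out as a 30.7 kcal/mol barrier in electronic energy above the complex of the two partners at B3LYP-D3(BJ)/def2-SVP in the gas phase. The blind forecast of 24.0 kcal/mol for the barrier in electronic energy above the complex of the two partners at B3LYP-D3(BJ)/def2-SVP in the gas phase lies 6.7 kcal/mol under the calculated value.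

Past the saddle, H4 is the atom to watch, along with its two neighbours B4 and C7. 76% into the stretch of the path in which the bonds change, the electronic energy at B3LYP-D3(BJ)/def2-SVP in the gas phase stands at 6.1 kcal/mol above the complex of the two partners; C1-B4 is 1.51 Å long (bond order 0.87), C7-H4 is 1.15 Å long (0.73), B4-H4 is 1.59 Å long (0.18).

The point at 76% of that stretch is not the path's end: its energy stands 58.8 kcal/mol above the minimum at the product end of the path. The calculation gives a reaction energy in electronic energy between the minima at the two ends of the path at B3LYP-D3(BJ)/def2-SVP in the gas phase that comes to -52.7 kcal/mol.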